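I start at the reactant end of the path. Two separate molecules, every bond as drawn. I write the step down and work from it: `C[C:7]#[N+:6][O-:1].C1CC1[C:4]#[CH:5]>>C[c:7]1[n:6][o:1][c:4](C2CC2)[cH:5]1`

The step drawn here, read from left to right, is a 1,3-dipolar cycloaddition of a nitrile oxide to an alkyne.

I take the left partner on its own, `C[C:7]#[N+:6][O-:1]`. It is a chain of three heavy atoms, C7, N6 and O1. C7 carries a methyl group. C7 and N6 are joined by a triple bond. N6 holds a formal positive charge and O1 a formal negative charge. Both ends of that chain are open to a new bond.

Now the right partner, `C1CC1[C:4]#[CH:5]`. C4 and C5 are joined by a triple bond. C5 carries a hydrogen. C4 carries the cyclopropyl group. That group is a ring of three carbons, and I see it unchanged on the right of the arrow.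

Next I read the atoms across the arrow. C7 is bonded to C5 in the product, and O1 is bonded to C4, so a ring closes. Two bonds form: C7-C5 and O1-C4. The new ring runs C7, N6, O1, C4, C5 and back to C7. That makes five atoms. C7-N6, N6-O1 and C5-C4 all stand in it as ring bonds. That much I can read from the drawing alone.

The rest needs the calculation, so I fix my terms. Unless something else is named, barriers are counted from the complex of the two partners and given in electronic energy, in the gas phase, at B3LYP-D3(BJ)/def2-SVP. Also, bond orders are Wiberg bond orders in the IAO basis and charges are IAO charges.

Where does the transition state lie? 20% of the stretch of the path in which the bonds change lies before the transition state. Then the same question by bond order. At the transition state the two forming bonds stand, on average, at 18% of their change in bond order; under 40% counts as early and over 60% as late, so it is early; the per cent of the stretch measures something else, the place on the way.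

How high is that saddle point? The calculation puts it at a barrier of 18.0 kcal/mol at B3LYP-D3(BJ)/def2-SVP in the gas phase, in electronic energy, above the complex of the two partners. Beside it stands a barrier of 20.6 kcal/mol at ωB97M-V/def2-TZVP//B3LYP-D3(BJ)/def2-SVP in the gas phase, in electronic energy, above the complex of the two partners.

That settles the height. Now I turn to the two new bonds.

Do C7-C5 and O1-C4 change together, or one after the other? Along the path O1-C4 lags behind C7-C5. Each bond has its own mark on the stretch: C7-C5 reaches half of its change at 39% of the stretch of the path in which the bonds change, and O1-C4 reaches half of its change at 58% of that stretch. The path has a single stage.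

I pick a point on the stretch and read C7-C5 and O1-C4 there. 26% of the way along the stretch of the path in which the bonds change, the electronic energy at B3LYP-D3(BJ)/def2-SVP in the gas phase lies 17.3 kcal/mol above the complex of the two partners; C7-C5 measures 2.11 Å (bond order 0.36), O1-C4 measures 2.40 Å (0.22).

I commit to that and move on, with my eyes on the same two bonds, C7-C5 and O1-C4. 96% of the way along that stretch, the energy lies at -61.0 kcal/mol; C7-C5 measures 1.46 Å (bond order 1.19), O1-C4 measures 1.49 Å (1.02).

The point at 96% of that stretch is not the path's end: its energy stands 13.7 kcal/mol above the minimum at the product end of the path. The step as a whole comes to a reaction energy of -74.7 kcal/mol at B3LYP-D3(BJ)/def2-SVP in the gas phase, in electronic energy, between the minima at the two ends of the path.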